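`CCC[C:9]1=[C:3](C(F)(F)F)[C@H:1]2CC[C@@H:4]1[C:2]2=[O:8]>>CCC[C:9]1=[CH:4]CC[CH:1]=[C:3]1C(F)(F)F.[C-:2]#[O+:8]`

`CCO[C:9]1=[C:3](C(F)(F)F)[C@@H:1]2CC[C@H:4]1[C:2]2=[O:8]>>CCO[C:9]1=[CH:4]CC[CH:1]=[C:3]1C(F)(F)F.[C-:2]#[O+:8]`

The two reactions drawn here belong to one class: read from left to right, each is a cheletropic loss of carbon monoxide from a cyclic ketone to a diene.

The propyl member and the ethoxy member share one core: a six-membered carbon ring spanned by a one-carbon ketone bridge. The bridge carbon C2 carries O8 and is bonded to the two bridgehead carbons, C1 and C4. Two methylene groups form one link between the bridgeheads, and C3 and C9, joined by a double bond, form the other. C3 carries a trifluoromethyl group and is bonded to C1; C9 is bonded to C4.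

In both reactions the same two bonds break, C1-C2 and C4-C2, and no bond forms between atoms that were not already joined. C1-C3 rises to a double bond. C9-C4 rises to a double bond. C3-C9 drops to a single bond. C2-O8 rises to a triple bond. C2 and O8 leave as carbon monoxide, and this small product is identical for the two members. The other product of each reaction is a diene that keeps the six-membered ring.

The one group that is changed stands on C9: a propyl group in the propyl member, and an ethoxy group, attached through its oxygen, in the ethoxy member. C9 neither loses nor gains a bond to another atom. It is next to C4, which loses its bond to C2. The changed group stays on C9 in the diene.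

Gaps of 1.0 kcal/mol or less are left uncalled; either member's barrier starts from the reactant at its lowest located minimum; every barrier below is an electronic energy in the gas phase; the geometries come from B3LYP-D3(BJ)/def2-SVP for both levels.

The barriers at B3LYP/def2-SVP are 35.5 kcal/mol for the propyl member and 37.5 kcal/mol for the ethoxy member; the propyl member's is the lower by 2.0 kcal/mol.

The propyl member comes to a barrier of 35.7 kcal/mol at B3LYP-D3(BJ)/def2-SVP, the ethoxy member to one of 35.9 kcal/mol, a gap of 0.2 kcal/mol: too close to call.

The change from B3LYP/def2-SVP to B3LYP-D3(BJ)/def2-SVP moves the propyl member's barrier by +0.2 kcal/mol and the ethoxy member's by -1.6 kcal/mol; with its sign, as the ethoxy member's barrier less the propyl member's, the gap reads +2.0 kcal/mol and then +0.2 kcal/mol: a move of 1.8 kcal/mol.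

With 320 pairs of 264 reactions of this class counted, a barrier's move has a median size of 1.0 kcal/mol, a gap's move one of 0.3 kcal/mol, and eight of ten gaps move by no more than 0.6 kcal/mol; of the 129 pairs whose gap is called at B3LYP/def2-SVP, the order is kept at B3LYP-D3(BJ)/def2-SVP by 110, turned round by none and too close to call for 19; this pair is one of those counted.

Should a further pair of this class come up, the gap at B3LYP/def2-SVP stands for the gap at B3LYP-D3(BJ)/def2-SVP, give or take 0.6 kcal/mol in eight cases of ten; a single barrier is another matter: its median move, 1.0 kcal/mol, is at least twice the gap's, 0.3 kcal/mol; none of these numbers says how accurate either level is.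

With 1.8 kcal/mol, the move of this pair's gap lies beyond the 0.6 kcal/mol that eight of ten keep; the propyl member has the lower barrier at B3LYP/def2-SVP; at B3LYP-D3(BJ)/def2-SVP the two are too close to call.

How often such an estimate holds was counted on some computed cases of the class; for further cases it may hold less often.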